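Look at the starting molecule with me: `C=[CH:7][O:1][N:2](C)[C:3](N)=O`. O1 bridges two atoms. On one side it holds C7, the inner carbon of a vinyl group; on the other side it holds N2, which also carries a methyl group and C3, the carbon of a urea-type carbonyl group. Now look at where the step ends: `C=[CH:7][N+:2](C)([O-:1])[C:3](N)=O`. What has moved? The vinyl group. In the product C7 is bonded to N2, the nitrogen has four neighbours and a formal positive charge, and O1 is left on nitrogen alone with a formal negative charge. Read as bonds, N2-C7 forms and C7-O1 breaks. O1 and N2 stay joined throughout, so C7 slides from one end of that bond to the other, and the reacting atoms O1, N2 and C7 form a ring of three atoms at the transition state.

How high is the climb for such a shift? You have nothing computed for this molecule yet, so you turn to relatives of it. What counts as a relative?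

What makes these reactions one class: N2-C7 forms, C7-O1 breaks, and N2-C3 changes its bond order; one reactant molecule; the RGD1 data set, computed anew at B3LYP-D3(BJ)/def2-SVP. Nothing else is shared by rule. The numbers of the class are counted over the 32 reactions of this class from the RGD1 data set that we have computed anew, each with a path of our own that joins its two ends.

One convention comes next, and it covers what you hear from now on: unless something else is named, an energy here is an electronic energy at ωB97M-V/def2-TZVP on geometries from B3LYP-D3(BJ)/def2-SVP in the gas phase, and a barrier is counted from the minimum at the reactant end of the path.

How far can you trust a card of this sort? Tested on its own members, it shows a mean absolute error of 7.2 kcal/mol for the card's own estimate of the barrier in electronic energy (the median of the other members), each member left out in turn. Keep that figure beside you as the yardstick of the method.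

Now the anchor itself. The collection has a median barrier of the class of 52.5 kcal/mol in electronic energy above the minimum at the reactant end of the path. At the upper end of the spread stands a 90th-percentile barrier of the class of 74.7 kcal/mol. For the energy change from end to end you find a median reaction energy of the class of 21.4 kcal/mol in electronic energy.

What does the card say for our vinyl shift, and how did that turn out? Here is the reckoning: the class card's estimate of 52.5 kcal/mol for the barrier in electronic energy above the minimum at the reactant end of the path at ωB97M-V/def2-TZVP//B3LYP-D3(BJ)/def2-SVP in the gas phase, made without this reaction, came out 3.2 kcal/mol too low.

The molecule's own path, once followed, has a 55.7 kcal/mol barrier in electronic energy above the minimum at the reactant end of the path at ωB97M-V/def2-TZVP//B3LYP-D3(BJ)/def2-SVP in the gas phase. The charged product lies at a reaction energy of 22.3 kcal/mol in electronic energy between the minima at the two ends of the path at ωB97M-V/def2-TZVP//B3LYP-D3(BJ)/def2-SVP in the gas phase. Where along the path does the top sit? In the optimised structures the saddle point is late.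

The lengths remain. What do the two changing bonds look like at the saddle points of the relatives? The card holds a median N2-C7 length of 1.66 Å at the transition states of the class and a median C7-O1 length of 1.76 Å. Toward the tight end of the forming bond it has a 10th-percentile N2-C7 length of 1.55 Å. Carried over to our case, the class card's estimate of 1.71 Å for N2-C7 at the transition state, made without this reaction, came out 0.10 Å too long. For the breaking bond, the class card's estimate of 1.80 Å for C7-O1 at the transition state, made without this reaction, came out 0.13 Å too long. The three-atom ring of this reaction's own saddle point has 1.61 Å for N2-C7 and 1.67 Å for C7-O1 at the transition state.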